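What happens to the bonds when `O=[N+]([O-])c1ccc(-c2cccc(-[c:4]3[o:1][c:6](=O)[s:2][n:3]3)c2)cc1>>O=[C:6]=[O:1].O=[N+]([O-])c1ccc(-c2cccc([C:4]#[N+:3][S-:2])c2)cc1` runs from left to right, and how high is its barrier?

Two bonds have to break, C4-O1 and S2-C6; no new bond has to be made between atoms that start apart, and the two remaining changes are changes of bond order, at C4-N3 and C6-O1.

As drawn, from left to right, this step is a loss of carbon dioxide from a 1,3,4-oxathiazol-2-one to a nitrile sulfide.

Start by reading the left side. The ring has five atoms, in the sequence O1, C6, S2, N3, C4 and back to O1. C6 is bonded to O1 and S2 in the ring and carries a carbonyl oxygen outside it; that oxygen has no label, and none of its bonds is on the list of changes. C4 carries the aryl group: a phenyl ring, joined at its meta position to a second phenyl ring, which bears a nitro group para to that link. O1, S2 and N3 bear nothing beyond their ring neighbours, and no ring atom carries a hydrogen. The formal charges of the reactant stand on the nitro group alone; the ring is neutral as drawn.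

Now take the changes in turn. C4-O1 breaks, and O1 stays on C6. S2-C6 breaks, and S2 stays on N3. Those two breaks cut the ring in two places and split it into two molecules. C6-O1 rises to a double bond, which gives C6 two double bonds to oxygen: this is the carbon dioxide, with O1 as one of its oxygens. C4-N3 rises to a triple bond. In the new molecule C4 has only the aryl group and N3 as neighbours, N3 bears a formal positive charge, and S2, bonded to N3 alone, bears a formal negative charge.

B3LYP-D3(BJ)/def2-SVP for energies, geometries and harmonic frequencies alike, an ideal gas at 298.15 K and 1 atm; in this class one molecule passes through the saddle point, and barriers count from the reactant at its lowest located minimum.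

A Gibbs free energy of activation adds to the electronic barrier the changes in zero-point energy, thermal enthalpy and, times minus the temperature, entropy.

This reaction's barrier: 34.2 kcal/mol in electronic energy, 31.0 kcal/mol in free energy; the correction is -3.2 kcal/mol.

One molecule keeps its translation and nearly all its rotation: the entropy term alone comes to -1.7 kcal/mol.

197 reactions counted for the class: a median correction of -3.4 kcal/mol, four in five between -4.0 kcal/mol and -2.9 kcal/mol; here it lies inside that range.

For a further reaction of the class: its electronic barrier less 3.4 kcal/mol, margin 0.6 kcal/mol: enough in at least four of five counted reactions.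

34.2 kcal/mol less 3.4 kcal/mol leaves 30.8 kcal/mol; computed: 31.0 kcal/mol; the gap, 0.2 kcal/mol, lies inside the margin. On the same geometries the more reliable ωB97M-V/def2-TZVP gives this step an electronic barrier of 42.0 kcal/mol.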